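Student: For the step `O=C1CC[N+:4](=[CH2:9])[N-:2]1.C[CH:3]=[CH2:6]>>C[C@@H:3]1[CH2:9][N:4]2CCC(=O)[N:2]2[CH2:6]1`, how high is the barrier, and what does the top of the path look like?

Tutor: The forecaster thought that the alkene would be a weak partner with no activating group to help it. The step drawn here, read from left to right, is a 1,3-dipolar cycloaddition of an azomethine imine to an alkene. Partner A is `[CH2:9]=[N+:4]1CCC(=O)[N-:2]1`, which bears N2, N4 and C9, and partner B is `[CH2:6]=[CH:3]C`, which bears C3 and C6.

Let us read the drawing slowly. Partner A is a five-membered ring with a carbonyl group in it. N4 in that ring carries the positive charge and a double bond out to C9. N2 sits next to N4, carries the negative charge and is joined to the carbonyl carbon. In partner B, C3 bears the methyl group and is double-bonded to the terminal carbon C6. Two bonds form, C9-C3 and N2-C6. C9-N4 drops to a single bond, and C3-C6 drops to a single bond. The product is a pair of five-membered rings that share a nitrogen-nitrogen bond.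

Now follow the forecaster's reasoning toward a barrier. The forecaster reasoned that the cost of bringing two molecules together would raise the barrier. The forecaster argued that the methyl group on C3 would hinder the approach of C9. From these points the forecaster guessed a figure for the free-energy barrier above the encounter complex.

Next came the lengths at the top of the path. The forecaster expected C9-C3 to be the shorter of the two forming bonds, with N2-C6 lagging. It reasoned that the anionic nitrogen would pair its charge with the carbonyl group and engage later. It also thought that the iminium carbon would be the more reactive end. Finally, the forecaster judged that the degree of bond formation would place the transition state in a central position between complex and product.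

Now to the calculation, one question at a time, starting with the geometry of the forming bonds. The optimised structure has C9-C3 at 2.15 Å at the transition state. The forecast of 2.20 Å for C9-C3 came out 0.05 Å too long, which counts as a hit. On the nitrogen side the structure has N2-C6 at 2.25 Å. The forecast of 2.40 Å for N2-C6 came out 0.15 Å too long, which counts as a hit. For a yardstick, the path ends with C9-C3 at 1.55 Å at the product end of the path and N2-C6 at 1.44 Å.

Lengths alone leave open how much bonding is present, so we turn to a second measure. By bond order is meant the Wiberg bond order in the IAO basis, by charge the IAO charge, at B3LYP-D3(BJ)/def2-SVP. The new contacts show C9-C3 with a bond order of 0.41 at the transition state and N2-C6 with a bond order of 0.31. The two bonds drawn double on the left show C9-N4 with a bond order of 1.35 and C3-C6 with a bond order of 1.52. C9-C3 has made 41% of its change in bond order, and N2-C6 has made 31% of its change in bond order. On average the two forming bonds stand at 36% of their change in bond order, alongside a synchronicity of 0.87 at the transition state. As to the place of the top on the path, the blind forecast that the transition state would be central does not hold: the saddle point is early.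

Let us look next at the atoms that meet. On partner A the calculation has -0.23 e on C9 at the reactant end of the path beside -0.17 e on C9 at the transition state, and -0.34 e on N2 at the reactant end of the path beside -0.29 e on N2 at the transition state. On partner B the values are -0.12 e on C3 at the reactant end of the path beside -0.16 e on C3 at the transition state, and -0.31 e on C6 at the reactant end of the path beside -0.24 e on C6 at the transition state.

Energies enter now, and unless something else is named, an energy here is a free energy (low modes after Grimme, 1 M) at ωB97M-V/def2-TZVP on geometries from B3LYP-D3(BJ)/def2-SVP in the gas phase and a barrier is counted from the complex of the two partners. This step's numbers are for its endo transition state, which lies above the exo one. Start with the orbitals of the two partners. Partner A has the HOMO of partner A at -6.2 eV at B3LYP-D3(BJ)/def2-SVP and the LUMO of partner A at -1.7 eV at B3LYP-D3(BJ)/def2-SVP. Partner B has the HOMO of partner B at -7.0 eV at B3LYP-D3(BJ)/def2-SVP and the LUMO of partner B at 0.4 eV at B3LYP-D3(BJ)/def2-SVP. Pairing them across the two molecules, the gap from the HOMO of partner B to the LUMO of partner A at B3LYP-D3(BJ)/def2-SVP, 5.3 eV, is smaller than the gap from the HOMO of partner A to the LUMO of partner B at B3LYP-D3(BJ)/def2-SVP, 6.7 eV.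

Then comes the step as a whole, where the calculation arrives at a -31.4 kcal/mol reaction energy at ωB97M-V/def2-TZVP//B3LYP-D3(BJ)/def2-SVP in the gas phase, in free energy (low modes after Grimme, 1 M), between the minima at the two ends of the path.

You asked about the climb, so let us build it up. Each molecule must first be bent into its shape at the top, and the electronic distortion energy of partner A at B3LYP-D3(BJ)/def2-SVP in the gas phase, 14.2 kcal/mol, is larger than that of partner B, 9.0 kcal/mol. Set against these costs is an electronic interaction energy of -15.3 kcal/mol between the two distorted partners at the transition state at B3LYP-D3(BJ)/def2-SVP in the gas phase. In this accounting the computed path has a 7.9 kcal/mol barrier at B3LYP-D3(BJ)/def2-SVP in the gas phase, in electronic energy, above the separated molecules.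

That leaves the figure your question asked for, which is a 20.6 kcal/mol barrier at ωB97M-V/def2-TZVP//B3LYP-D3(BJ)/def2-SVP in the gas phase, in free energy (low modes after Grimme, 1 M), above the complex of the two partners. The blind forecast of 26.0 kcal/mol for the barrier in free energy (low modes after Grimme, 1 M) above the complex of the two partners at ωB97M-V/def2-TZVP//B3LYP-D3(BJ)/def2-SVP in the gas phase came out 5.4 kcal/mol too high.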